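Which bonds change when this five-membered ring comes apart, and how high is the barrier?

Start from the structures as drawn: `CCOC(=O)c1ccc([C:6]2=[CH:7][C:10](=[O:1])[C:3](=[O:9])[O:8]2)cc1>>CCOC(=O)c1ccc([C:6]([CH:7]=[C:10]=[O:1])=[O:8])cc1.[C-:3]#[O+:9]`. On the left stands a five-membered ring of four carbons and one oxygen: C6, C7, C10, C3 and O8. C6 carries an aryl ring, and that aryl ring bears an ethyl ester group at the position opposite C6. C6 also holds the ring oxygen O8 and a double bond to C7. C7 carries the one hydrogen of the five-membered ring. Next to C7 stands C10, a carbonyl carbon with its oxygen O1. Next to C10 stands C3, a second carbonyl carbon with its oxygen O9, and C3 closes the ring through O8. The two carbonyl groups are neighbours, and C3 stands between C10 and the ring oxygen.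

Now read the right side. One product is carbon monoxide, made of C3 and O9 alone. C3 has to give up both of its links to the ring: O8-C3 breaks and C3-C10 breaks. These are the two bonds that break, and no new bond forms between atoms that were apart. What remains of the ring is an open chain. O8 now stands on C6 alone, and O8-C6 rises to a double bond, which gives a ketone beside the aryl ring. C7-C6 drops to a single bond. C10-C7 rises to a double bond, and with O1 still on C10 the chain ends in a ketene unit. C3-O9 rises to a triple bond as drawn. All of these changes belong to one step, with one saddle point between the ring and the two products.

Each number in a solvent rests on single points at the gas-phase geometries, in electronic energy at B3LYP-D3(BJ)/def2-SVP, and is set against the gas phase; the barrier is counted from the minimum at the reactant end of the path; up to 0.5 kcal/mol counts as about the same. The calculation gives a barrier of 28.3 kcal/mol in the gas phase for this step. With the conductor-like model, acetonitrile raises the barrier by 3.3 kcal/mol; toluene raises it by 1.8 kcal/mol. With SMD, acetonitrile raises the barrier by 4.5 kcal/mol; toluene raises it by 2.9 kcal/mol. For acetonitrile SMD leaves the barrier 1.2 kcal/mol above the conductor-like model's, the larger of the two gaps between the models. Charges are IAO charges. The labelled atoms are the ring atoms C6, C7, C10, C3 and O8 with the carbonyl oxygens O1 and O9, and the bonds that change at them are O8-C3 and C3-C10, which break, and O8-C6, C3-O9, C10-C7, C7-C6 and C10-O1, whose bond orders change. The labelled atoms bear about as much charge, whatever its sign, at the transition state as at the reactant end of the path. In every 100 steps computed alike whose labelled atoms bear about as much charge, signs aside, at the transition state, acetonitrile in the conductor-like model lowers the barrier in 46, raises it in 18 and leaves it about the same in 36: this step belongs to the 18 with the higher barrier; in SMD acetonitrile raises this step's barrier.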